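Which bonds are made and broken in the step `CC(C)[C@H:8](CC#N)[C:5](=O)[CH:1]=[N+:9]=[N-:4]>>CC(C)[C@H:8](CC#N)[CH:1]=[C:5]=O.[N:9]#[N:4]`, and what does each side hold at the reacting atoms?

As drawn, from left to right, this step is a Wolff rearrangement.

The bond to make is C8-C1, and the bonds to break are C8-C5 and C1-N9. C8 passes from C5 to C1. C5-C1 rises to a double bond, and N9-N4 rises to a triple bond.

The left side is one molecule, a diazo ketone. C5 is its carbonyl carbon, joined to C8 and to C1. C1 carries one hydrogen and is doubly bonded to N9, which bears a formal positive charge. N4 stands at the end of the chain, doubly bonded to N9, and bears a formal negative charge. C8 is a stereocentre and carries one hydrogen, an isopropyl group and a cyanomethyl arm, a methylene carbon that bears the cyano group.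

The right side holds two molecules. One is a ketene, with C5 between its oxygen and C1 and with two double bonds at C5; C1 now carries C8 and its hydrogen. The other is dinitrogen, made of N9 and N4. Neither product molecule has a formal charge.

By reaction energy is meant the difference between the separate, relaxed molecules of the two sides; the geometries come from B3LYP-D3(BJ)/def2-SVP and stay the same at both levels; the comparison is of electronic energies in the gas phase.

This step's reaction energy reads -21.7 kcal/mol at B3LYP-D3(BJ)/def2-SVP and -32.2 kcal/mol at ωB97M-V/def2-TZVP: the reaction energy shifts by -10.5 kcal/mol.

For this class (110 counted steps), the shift has a median of -11.2 kcal/mol, eight of ten from -12.1 kcal/mol to -10.9 kcal/mol; among those counted, this step lies over that span.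

For a further step of this class, the class's rule gives that step's reaction energy at ωB97M-V/def2-TZVP as the one at B3LYP-D3(BJ)/def2-SVP less 11.2 kcal/mol; 0.9 kcal/mol is the margin, as far as that span reaches from the median; the margin is on the shift between the two levels alone, not on how accurate either level is.

For this step the rule yields -21.7 kcal/mol less 11.2 kcal/mol, that is -32.9 kcal/mol; at ωB97M-V/def2-TZVP the calculation gives -32.2 kcal/mol, 0.7 kcal/mol away, inside the margin; a step beyond the span's end nearer the median can still lie inside the margin, which is the span's longer side.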